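Let us start with what the forecaster could see and what it could not. It had the structures, the bonds that change, the level and the medium in front of it, and no number of the calculation. We draw the same thing on our board: `COC(OC)[C:2](=[C:8]=[O:5])[C:9](C)=[O:6].[CH:4]#[CH:1]>>COC(OC)[c:2]1[c:8](=[O:5])[cH:1][cH:4][o:6][c:9]1C`.

As drawn, from left to right, this step is a [4+2] cycloaddition of an alpha-oxoketene with an alkyne to a 4H-pyran-4-one.

Partner A is `COC(OC)[C:2](=[C:8]=[O:5])[C:9](C)=[O:6]`, which bears C2, O5, O6, C8 and C9, and partner B is `[CH:4]#[CH:1]`, which bears C1 and C4.

Let us walk along partner A together. C2 carries the dimethoxymethyl group and stands between two carbons. On one side sits C8, the central carbon of the ketene, with its double bond to O5. On the other side sits C9, which carries a methyl group and a double bond to O6. Partner B is only the two carbons C1 and C4, joined by a triple bond, each with one hydrogen. Read this way, partner A offers a chain of four atoms, O6, C9, C2 and C8, and we look at its two ends. The drawing asks for two new bonds, O6-C4 and C8-C1. The product on the right has a six-membered ring with one oxygen in it. O5 stands outside that ring as a carbonyl oxygen on C8.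

Now we follow the forecaster. The forecaster reasoned that partner B has no donor group to push electrons into C8. It argued that partner B would also lack strong polarization. The forecaster inferred a figure for the climb from the complex of the two partners from these two points. The forecaster thought C8 the most electrophilic site of partner A. It reasoned that C8-C1 would be the shorter of the two new contacts at the transition state and that O6-C4 would be the longer. The forecaster expected a strongly energy-releasing step, and it reasoned that this would pull the lagging O6-C4 toward the reactant side. It argued that C8-C1 would already be substantially formed. It concluded that the transition state would be central on balance.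

Now we turn to the calculation. Before any energy we fix our terms: the level is ωB97M-V/def2-TZVP//B3LYP-D3(BJ)/def2-SVP in the gas phase and the energies are given in electronic energy, unless something else is named; a barrier is counted from the complex of the two partners. We look at the two ends of the path to begin with, and for them the computed figure is a -48.2 kcal/mol reaction energy in electronic energy between the minima at the two ends of the path at ωB97M-V/def2-TZVP//B3LYP-D3(BJ)/def2-SVP in the gas phase. Next we ask how high the climb is. The barrier in electronic energy above the complex of the two partners in the gas phase, always with the saddle point and the minima on both sides as optimised at B3LYP-D3(BJ)/def2-SVP, comes to 24.1 kcal/mol at B3LYP-D3(BJ)/def2-SVP, 25.8 kcal/mol at B3LYP-D3(BJ)/def2-TZVP, 29.9 kcal/mol at M06-2X/6-311+G(d,p), 27.1 kcal/mol at M06-2X/6-31G(d) and 29.6 kcal/mol at ωB97M-V/def2-TZVP. The blind forecast of 27.0 kcal/mol for the barrier in electronic energy above the complex of the two partners at ωB97M-V/def2-TZVP//B3LYP-D3(BJ)/def2-SVP in the gas phase came out 2.6 kcal/mol too low.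

What does each partner pay to reach its transition-state shape? The electronic distortion energy of partner A at B3LYP-D3(BJ)/def2-SVP in the gas phase, 15.7 kcal/mol, is larger than that of partner B, 8.9 kcal/mol. Against those two costs stands an electronic interaction energy of -7.1 kcal/mol between the two distorted partners at the transition state at B3LYP-D3(BJ)/def2-SVP in the gas phase.

To read the transition state itself we need two more terms: by bond order is meant the Wiberg bond order in the IAO basis, by charge the IAO charge, at B3LYP-D3(BJ)/def2-SVP. How much charge passes between the partners on the way up? Partner A has taken up 0.09 e of charge at the transition state, and partner B has given up 0.09 e of charge at the transition state. On partner B we note a charge of -0.19 e on C4 at the reactant end of the path beside a charge of -0.05 e on C4 at the transition state. C1 then shows a charge of -0.21 e on C1 at the reactant end of the path beside a charge of -0.26 e on C1 at the transition state.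

Now we look at the bonds that are already there. Inside partner A the transition state carries C9-C2 with a bond order of 1.23, O6-C9 with a bond order of 1.58 and C2-C8 with a bond order of 1.36. Partner B has C4-C1 with a bond order of 2.52, and the ketene end of partner A has C8-O5 with a bond order of 2.00.

We take the two new bonds one at a time. For the oxygen-carbon bond, the path ends with O6-C4 at 1.35 Å at the product end of the path, and the optimised transition state has O6-C4 at 2.11 Å at the transition state. The forecast of 2.55 Å for O6-C4 came out 0.44 Å too long.

The carbon-carbon bond comes next, and here the path ends with C8-C1 at 1.47 Å at the product end of the path, while the transition state has C8-C1 at 2.08 Å at the transition state. The forecast of 2.05 Å for C8-C1 came out 0.03 Å too short, which counts as a hit.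

How does the path run, and how far have the two new bonds come at the transition state? Along the path the bonds change in one stage. The bond order of O6-C4 at the transition state, 0.23, is smaller than that of C8-C1, 0.34. O6-C4 stands at 20% of its change in bond order at the transition state, and C8-C1 stands at 32% of its change in bond order. On average the two forming bonds stand at 26% of their change in bond order. The blind forecast that the transition state would be central does not hold: the saddle point is early.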